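`Cl[C:5]#[N+:7][O-:3].O=C1CC[CH:9]=[C:1]1Br`

Let us start with the ring, and please draw it as we go. Five atoms make up the ring in which the bonds change: C1 and C9 from one partner, and C5, N7 and O3 from the other. The whole reaction, with labels, is `Cl[C:5]#[N+:7][O-:3].O=C1CC[CH:9]=[C:1]1Br>>O=C1CC[C@@H:9]2[O:3][N:7]=[C:5](Cl)[C@:1]12Br`.

Who are the partners? One is `Cl[C:5]#[N+:7][O-:3]`: a chlorine sits on C5, C5 is drawn with a triple bond to N7, N7 carries a formal positive charge and O3 a formal negative one. The other is `O=C1CC[CH:9]=[C:1]1Br`, a ring ketone whose double bond joins C9 and C1. C1 bears the bromine and is the neighbour of the carbonyl carbon; C9 bears a hydrogen.

Now read the product, `O=C1CC[C@@H:9]2[O:3][N:7]=[C:5](Cl)[C@:1]12Br`, against these two. C5-C1 forms. O3-C9 forms. C5-N7 drops to a double bond, and C1-C9 drops to a single bond. You see that the new ring shares the C1-C9 edge with the carbocycle, so the product is bicyclic, and both C1 and C9 have become stereocentres.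

That is all the drawing tells you. What stays open? Where on the path does the transition state lie? How high is it? And what do the two new bonds look like at chosen points on the way from the reactant end to the product end?

Two conventions, then we walk. For every energy you will hear, energies are given in electronic energy at B3LYP-D3(BJ)/def2-SVP in the gas phase, unless something else is named, and a barrier is counted from the complex of the two partners. For every word on how far a bond has come, bond orders are Wiberg bond orders in the IAO basis.

Stand near the reactant end and look at the two gaps, the one between C5 and C1 and the one between O3 and C9. 23% into the stretch of the path in which the bonds change, the electronic energy at B3LYP-D3(BJ)/def2-SVP in the gas phase stands at 11.8 kcal/mol above the complex of the two partners; C5-C1 is 2.39 Å long (bond order 0.14), O3-C9 is 2.33 Å long (0.16).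

Where is the top? In the calculation, the transition state comes at 34% of the stretch of the path in which the bonds change, and judged by how far the bond changes have come, the transition state is early. And the two new bonds at that spot? Here at the transition state, O3-C9 and C5-C1 are about equally far along.

Walk on past the top and look at the same two gaps again, lengths and bond orders side by side. 48% into the stretch of the path in which the bonds change, the electronic energy at B3LYP-D3(BJ)/def2-SVP in the gas phase stands at 10.1 kcal/mol above the complex of the two partners; C5-C1 is 2.09 Å long (bond order 0.43), O3-C9 is 2.11 Å long (0.40).

Does the path pause anywhere, or split into parts? The computed profile says that along the path the bonds change in one stage.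

What remains is the height of the top. The path you have just walked has a 12.8 kcal/mol barrier in electronic energy above the complex of the two partners at B3LYP-D3(BJ)/def2-SVP in the gas phase. On the same geometries, the second method yields a 15.9 kcal/mol barrier in electronic energy above the complex of the two partners at ωB97M-V/def2-TZVP//B3LYP-D3(BJ)/def2-SVP in the gas phase.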